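`C[C:3]1=[CH:6]C[N:2]=[C:1]1N`

A: Start with the bonds. C6-N2 forms. In the drawn structures C3-C6 drops to a single bond, C1-C3 rises to a double bond, and C1-N2 drops to a single bond.

B: Let me see the whole thing with its labels.

A: `C[C:3]1=[CH:6]C[N:2]=[C:1]1N>>C[C:3]1=[C:1](N)[N:2]2C[CH:6]21`. The reactant `C[C:3]1=[CH:6]C[N:2]=[C:1]1N` is a five-membered ring. N2 and C6 both hang on the same ring methylene carbon, and the amino group stands on C1, the methyl group on C3.

B: So joining N2 to C6 closes a three-membered ring across that methylene carbon, and the remaining atoms, C1, C3, C6 and N2, make up a four-membered ring. The product `CC1=C(N)N2CC12` is bicyclic, and the two rings share the new bond.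

A: Yes. One bond is made, none is broken, and the two double bonds of the reactant end as one double bond in the product.

B: Then the open questions are plain. How high is the saddle point for closing such a pair of small rings? Where does the product lie against the reactant? And how far does either number depend on the level that is asked?

A: A convention before any energy: what follows is electronic energy at B3LYP-D3(BJ)/def2-SVP in the gas phase wherever nothing else is named, with each barrier counted from the minimum at the reactant end of the path. The saddle point and the minima on both sides were optimised there; the other levels are single points on those structures.

B: Begin with the geometry's own level.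

A: For the ring closure the calculation finds an 81.6 kcal/mol barrier in electronic energy above the minimum at the reactant end of the path at B3LYP-D3(BJ)/def2-SVP in the gas phase. The way across to the bicycle comes out as a 60.9 kcal/mol reaction energy in electronic energy between the minima at the two ends of the path at B3LYP-D3(BJ)/def2-SVP in the gas phase.

B: Now the level whose name differs only by the missing dispersion term.

A: There the same step has an 80.7 kcal/mol barrier in electronic energy above the minimum at the reactant end of the path at B3LYP/def2-SVP//B3LYP-D3(BJ)/def2-SVP in the gas phase. The product end gives a 59.7 kcal/mol reaction energy in electronic energy between the minima at the two ends of the path at B3LYP/def2-SVP//B3LYP-D3(BJ)/def2-SVP in the gas phase.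

B: And the shift in the barrier?

A: As computed, going from B3LYP-D3(BJ)/def2-SVP to B3LYP/def2-SVP//B3LYP-D3(BJ)/def2-SVP, in electronic energy in the gas phase, moves the barrier, counted from the minimum at the reactant end of the path, by 0.9 kcal/mol, which counts as about the same.

B: Then the third level, with another functional and another basis set.

A: Its single points yield an 81.9 kcal/mol barrier in electronic energy above the minimum at the reactant end of the path at ωB97M-V/def2-TZVP//B3LYP-D3(BJ)/def2-SVP in the gas phase. For the two ends they yield a 58.2 kcal/mol reaction energy in electronic energy between the minima at the two ends of the path at ωB97M-V/def2-TZVP//B3LYP-D3(BJ)/def2-SVP in the gas phase.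

B: What is the shift against the geometry's own level this time?

A: For this saddle point, going from B3LYP-D3(BJ)/def2-SVP to ωB97M-V/def2-TZVP//B3LYP-D3(BJ)/def2-SVP, in electronic energy in the gas phase, moves the barrier, counted from the minimum at the reactant end of the path, by 0.4 kcal/mol, which counts as about the same.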